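Notes to self on the cyclopentyl xanthate elimination, `CS[C:6](=[S:4])[O:1][C@H:2]1CCC[CH2:9]1>>CS[C:6]([SH:4])=[O:1].C1C[CH:2]=[CH:9]C1`.

Start with what sits where in `CS[C:6](=[S:4])[O:1][C@H:2]1CCC[CH2:9]1`. O1 links the ring carbon C2 to C6. C6 carries three heteroatoms: O1, the doubly bonded S4 and a methylthio group. C2 is a secondary carbon in a five-membered ring, and its ring neighbour C9 carries H9. Counting S4, C6, O1, C2, C9 and H9 gives a ring of six reacting atoms. The products are `CS[C:6](=[O:1])[SH:4]` and `[CH:9]1=[CH:2]CCC1`. H9-S4 forms, H9-C9 breaks and C2-O1 breaks. C9-C2 rises to a double bond, O1-C6 rises to a double bond, and C6-S4 drops to a single bond.

What would one guess from the drawing alone? The forecaster reasoned that the thiocarbonyl sulfur is a soft base that should reach the hydrogen on C9 easily. It thought that the methylthio group would feed electron density into the thiocarbonyl and make it more basic. The forecaster expected the five-membered ring to hold H9 in good alignment with S4, and it expected the new double bond to sit comfortably in that ring. On timing, the forecaster expected the hydrogen transfer to S4 to come before the loss of the carbon-oxygen bond, because it thought that the oxygen would hold on to C2 until the developing carbonyl pushed it away. The transition state should be central in the forecaster's view. The path should run in one stage with no intermediate. The forecaster judged that the six-membered geometry would keep the barrier moderate.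

Conventions before any numbers: energies are given in electronic energy at B3LYP-D3(BJ)/def2-SVP in the gas phase, unless something else is named, and a barrier is counted from the minimum at the reactant end of the path. Also, bond orders are Wiberg bond orders in the IAO basis.

Now walk the path from the reactant end. The thing to watch on the way up is which of the three bonds carries the change, the two to H9 or the one at O1. The calculation gives a point on the climb: 27% into the stretch of the path in which the bonds change, the electronic energy at B3LYP-D3(BJ)/def2-SVP in the gas phase stands at 22.5 kcal/mol above the minimum at the reactant end of the path; H9-S4 is 2.12 Å long (bond order 0.08), H9-C9 is 1.11 Å long (0.83), C2-O1 is 1.84 Å long (0.61).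

Where is the top? According to the calculation, the transition state lies at 61% of the stretch of the path in which the bonds change. On where that puts it: the blind forecast that the transition state would be central holds: judged by how far the bond changes have come, the transition state is central.

Next look past the top, at where H9 now stands between C9 and S4 and at what remains between C2 and O1. There, 76% into the stretch of the path in which the bonds change, the electronic energy at B3LYP-D3(BJ)/def2-SVP in the gas phase stands at 25.5 kcal/mol above the minimum at the reactant end of the path; H9-S4 is 1.48 Å long (bond order 0.69), H9-C9 is 1.57 Å long (0.23), C2-O1 is 2.25 Å long (0.09).

How do the bonds line up over the whole stretch? For the bond to oxygen, the calculation has it that C2-O1 reaches half of its change at 43% of the stretch of the path in which the bonds change. For the new bond to sulfur, H9-S4 reaches half of its change at 69% of that stretch. For the two bonds to H9, along the path H9-C9 and H9-S4 change together. On the sequence: the blind forecast that H9-S4 would change before C2-O1 along the path does not hold: along the path C2-O1 changes before H9-S4.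

On the shape of the path: the forecast that the path would run in one stage holds: the path has a single stage.

How high is the climb? The calculation gives a barrier of 29.6 kcal/mol in electronic energy above the minimum at the reactant end of the path at B3LYP-D3(BJ)/def2-SVP in the gas phase. A single point on the same geometry gives a barrier of 34.9 kcal/mol in electronic energy above the minimum at the reactant end of the path at ωB97M-V/def2-TZVP//B3LYP-D3(BJ)/def2-SVP in the gas phase. On the height: the blind forecast of 32.0 kcal/mol for the barrier in electronic energy above the minimum at the reactant end of the path at B3LYP-D3(BJ)/def2-SVP in the gas phase came out 2.4 kcal/mol too high.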